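In `C/[CH:8]=[CH:5]\[CH2:1][O:7]/[CH:3]=[CH:2]/C(F)(F)F` an ether oxygen, O7, joins an allyl part to a vinyl part. The allyl part runs from the methylene C1 over C5 to C8, and C8 carries a methyl group. The vinyl part runs from C3, bonded to O7, to C2, and C2 carries the trifluoromethyl group. On the way to `C[C@@H:8]([CH:5]=[CH2:1])[C@H:2](C(F)(F)F)[CH:3]=[O:7]` the bond C2-C8 forms and O7-C1 breaks. C3-O7 rises to a double bond and C1-C5 rises to a double bond. C2-C3 drops to a single bond and C5-C8 drops to a single bond. O7 ends as the oxygen of an aldehyde, and the methyl and trifluoromethyl groups end on neighbouring saturated carbons. The reacting atoms form a ring of six atoms at the transition state, in a chair shape.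

From the structures, the forecaster expected the trifluoromethyl group to polarise the vinyl ether and to steady negative character on the oxygen-bearing fragment, which should bring the barrier below that of the unsubstituted parent. The forecaster reasoned that the methyl group on the cis alkene would have to stand pseudo-axial in the chair, and that this would offset part of the benefit. For the reaction energy, the forecaster expected the usual driving force of a newly made carbonyl group, with further help from the branching at the two adjacent carbons.

A convention comes before any energy: what follows is electronic energy at ωB97M-V/def2-TZVP on geometries from B3LYP-D3(BJ)/def2-SVP in the gas phase wherever nothing else is named, with each barrier counted from the reactant at its lowest located minimum. The saddle point then stands as a 32.7 kcal/mol barrier in electronic energy above the reactant at its lowest located minimum at ωB97M-V/def2-TZVP//B3LYP-D3(BJ)/def2-SVP in the gas phase. Concerning this height, the blind forecast of 27.0 kcal/mol for the barrier in electronic energy above the reactant at its lowest located minimum at ωB97M-V/def2-TZVP//B3LYP-D3(BJ)/def2-SVP in the gas phase was 5.7 kcal/mol too low. The blind forecast of -20.0 kcal/mol for the reaction energy in electronic energy between the separate, relaxed molecules of the two sides at ωB97M-V/def2-TZVP//B3LYP-D3(BJ)/def2-SVP in the gas phase was 7.2 kcal/mol too low.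

The same saddle point can be quoted in other kinds of energy. With the vibrations at their lowest level included, going from electronic energy to electronic energy with zero-point energy at B3LYP-D3(BJ)/def2-SVP in the gas phase lowers the barrier, counted from the reactant at its lowest located minimum, by 1.4 kcal/mol. One step on, going from electronic energy to enthalpy at B3LYP-D3(BJ)/def2-SVP in the gas phase lowers the barrier, counted from the reactant at its lowest located minimum, by 1.9 kcal/mol. With the entropy term in place, going from electronic energy to free energy (harmonic, 1 atm) at B3LYP-D3(BJ)/def2-SVP in the gas phase moves the barrier, counted from the reactant at its lowest located minimum, by 0.6 kcal/mol, which counts as about the same. The standard state of a free energy for dissolved species is a fixed concentration of one mole per litre in place of a fixed gas pressure. With the low modes damped and that standard state chosen, the calculation arrives at a 32.5 kcal/mol barrier in free energy (low modes after Grimme, 1 M) above the reactant at its lowest located minimum at ωB97M-V/def2-TZVP//B3LYP-D3(BJ)/def2-SVP in the gas phase.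

The starting point of the count is a further choice. Following the path back from the saddle point leads to a minimum of its own, and counting from it gives a 31.7 kcal/mol barrier in electronic energy above the minimum at the reactant end of the path at ωB97M-V/def2-TZVP//B3LYP-D3(BJ)/def2-SVP in the gas phase.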